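The bonds to make and break carry the atom labels of the reaction as drawn: `[H]/N=[CH:2]\[C:6](=C)C.C[C:9](=O)[NH2:3]>>C=[C:6](C)[C:9](C)=O.[H]/N=[CH:2]\[NH2:3]`. In this step, as in every member of its class, a carbon-carbon bond forms, a carbon-nitrogen bond forms, a carbon-carbon bond breaks and a carbon-nitrogen bond breaks; the members are steps that start from two molecules, all from a public data set and recomputed here. The sorting looks at the changing bonds and at which of them share an atom, at nothing beyond in the molecules; the members hold up to 10 non-hydrogen atoms.

C9-C6 and N3-C2 are the two bonds to make; C6-C2 and C9-N3 are the two to break. One partner, `[H]/N=[CH:2]\[C:6](=C)C`, is an imine. Its carbon C2 carries one hydrogen, a double bond to a nitrogen that bears a hydrogen, and a single bond to C6. C6 is an alkene carbon: it carries a methyl group and a double bond to a methylene end. The other partner, `C[C:9]([NH2:3])=O`, is acetamide. Its carbonyl carbon C9 carries a methyl group, a double bond to oxygen and a single bond to N3, and N3 bears two hydrogens. At C2, N3 takes the place of C6; at C9, C6 takes the place of N3. At the saddle point, C2, C6, C9 and N3 form a ring of four atoms. The new C9-C6 bond makes `C=[C:6](C)[C:9](C)=O`, a ketone in which C9 bears the methyl group, the carbonyl oxygen and C6. The new N3-C2 bond makes `[H]/N=[CH:2]\[NH2:3]`, in which C2 bears its hydrogen, the double-bonded nitrogen and the amino nitrogen N3.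

In this class two molecules meet at the saddle point; level, geometries and harmonic frequencies: B3LYP-D3(BJ)/def2-SVP; ideal gases, 298.15 K, 1 atm each; barriers count from the separated molecules. To the electronic barrier are added the changes in zero-point energy and thermal enthalpy and the entropy term, which is minus the temperature times the change in entropy. This step's barrier goes from 78.6 kcal/mol in electronic energy to 93.5 kcal/mol in free energy: by +14.9 kcal/mol. Taken alone the entropy term amounts to +15.3 kcal/mol; joining two freely moving molecules into one unit at the saddle point trades translation and rotation for vibration. Four in five of 34 counted steps of the class show a correction from +12.4 kcal/mol to +15.6 kcal/mol, median +13.6 kcal/mol; this step's correction lies inside that range. For a further step of the class: its electronic barrier plus 13.6 kcal/mol, margin 2.0 kcal/mol: enough in at least four of five counted steps. For this step the sum is 92.2 kcal/mol, the computed barrier 93.5 kcal/mol: a gap of 1.3 kcal/mol, inside the margin.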